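Problem. Consider the addition `C[NH:8]CC(=O)O.[N:4]#[N:1]>>C[N:8](CC(=O)O)/[N:4]=[N:1]\[H]`, in which a secondary amine and dinitrogen combine in one step. How high is the barrier, and where on the path does the transition state lie? The convention for the answer is this: barriers are counted from the separated molecules; unless something else is named they are given in electronic energy, in the gas phase, at B3LYP-D3(BJ)/def2-SVP.

Solution. The drawn structures fix the bookkeeping. N8-H8 breaks, N1-H8 forms and N8-N4 forms, while the methyl group and the carboxymethyl arm on N8 stay as they are. The reacting atoms N8, H8, N1 and N4 close a ring of four atoms at the transition state. For the naming of the two molecules, partner A is `C[NH:8]CC(=O)O`, which bears H8 and N8, and partner B is `[N:4]#[N:1]`, which bears N1 and N4.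

The forecaster reasoned that the triple bond of dinitrogen is strong and nonpolar, so that neither of its ends should readily accept the amine lone pair or the hydrogen. It reasoned that the product should lie above the separated molecules in energy, and that the four-membered path of the hydrogen would add further cost. The substituents on N8 were expected to leave this picture unchanged. The barrier was therefore expected to be beyond what any practical reaction would tolerate. The hydrogen was expected roughly midway between the two nitrogens, with N1-H8 still stretched. N8-N4 was expected to be on its way to a bond yet still longer than a single bond.

The optimised saddle point stands at a barrier of 86.4 kcal/mol in electronic energy above the separated molecules at B3LYP-D3(BJ)/def2-SVP in the gas phase. The blind forecast of 62.0 kcal/mol for the barrier in electronic energy above the separated molecules at B3LYP-D3(BJ)/def2-SVP in the gas phase was 24.4 kcal/mol too low. How the climb divides between the molecules is the next question: the electronic distortion energy of partner A at B3LYP-D3(BJ)/def2-SVP in the gas phase, 72.6 kcal/mol, is larger than that of partner B, 7.0 kcal/mol.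

The geometry of the four-membered ring comes next, and the calculation finds 1.18 Å for N1-H8 and 1.96 Å for N8-N4 and 1.60 Å for N8-H8 at the transition state. For the hydrogen's new bond, the forecast of 1.35 Å for N1-H8 was 0.17 Å too long. The forecast of 1.78 Å for N8-N4 was 0.18 Å too short.

The position on the path remains; by bond order is meant the Wiberg bond order in the IAO basis, by charge the IAO charge. In these terms on average the three forming and breaking bonds stand at 61% of their change in bond order at the transition state, and the transition state is late.

In short: a barrier of 86.4 kcal/mol in electronic energy above the separated molecules at B3LYP-D3(BJ)/def2-SVP in the gas phase; a late transition state. This step's barrier is better taken from ωB97M-V/def2-TZVP, which on the same geometries gives 98.5 kcal/mol.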